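Start with the drawing, because everything here hangs on it: `CC[N-:3]/[N+:6](C)=[N:2]/C.Br[C:7]#[CH:8]>>CC[N:3]1[N:6](C)[N:2](C)[CH:8]=[C:7]1Br`. The chain of three nitrogens carries an ethyl group on N3, which bears the negative charge, a methyl group on the middle atom N6, which bears the positive charge, and a methyl group on N2, which is double-bonded to N6. The alkyne partner is small: C7 holds the bromine and C8 holds a hydrogen. Two bonds form, N2-C8 and N3-C7, so the end nitrogens of the chain each take one alkyne carbon. The product is a ring of five atoms, three nitrogens and two carbons, with the bromine on a ring carbon. As drawn, from left to right, this step is a 1,3-dipolar cycloaddition of an azimine to an alkyne.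

How high is the climb from the two separated molecules to the saddle point? And is that one number, or does it move with the kind of energy, the level and the medium? The level is ωB97M-V/def2-TZVP//B3LYP-D3(BJ)/def2-SVP in the gas phase and the energies are given in electronic energy, unless something else is named; a barrier is counted from the separated molecules. For this step the calculation finds a 16.5 kcal/mol barrier in electronic energy above the separated molecules at ωB97M-V/def2-TZVP//B3LYP-D3(BJ)/def2-SVP in the gas phase.

That is the plain starting figure for the same saddle point, and the other kinds of energy follow one by one. The first correction gives a 17.7 kcal/mol barrier in electronic energy with zero-point energy above the separated molecules at ωB97M-V/def2-TZVP//B3LYP-D3(BJ)/def2-SVP in the gas phase. Next on the ladder stands a 17.1 kcal/mol barrier in enthalpy above the separated molecules at ωB97M-V/def2-TZVP//B3LYP-D3(BJ)/def2-SVP in the gas phase. Then comes a 28.9 kcal/mol barrier in free energy (harmonic, 1 atm) above the separated molecules at ωB97M-V/def2-TZVP//B3LYP-D3(BJ)/def2-SVP in the gas phase. Grimme's treatment of low modes gives each vibration an entropy between that of a harmonic oscillator and that of a free rotor, the softer the vibration the closer to the rotor, while zero-point energy and enthalpy stay harmonic. With that treatment the saddle point stands at a 29.4 kcal/mol barrier in free energy (low modes after Grimme, 1 atm) above the separated molecules at ωB97M-V/def2-TZVP//B3LYP-D3(BJ)/def2-SVP in the gas phase. A switch of standard state brings a 27.0 kcal/mol barrier in free energy (harmonic, 1 M) above the separated molecules at ωB97M-V/def2-TZVP//B3LYP-D3(BJ)/def2-SVP in the gas phase. Its counterpart is a 27.5 kcal/mol barrier in free energy (low modes after Grimme, 1 M) above the separated molecules at ωB97M-V/def2-TZVP//B3LYP-D3(BJ)/def2-SVP in the gas phase.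

Now keep the structures and change the method. Side by side, the barrier in electronic energy above the separated molecules in the gas phase, always with the saddle point and the minima on both sides as optimised at B3LYP-D3(BJ)/def2-SVP, comes to 12.2 kcal/mol at B3LYP-D3(BJ)/def2-SVP, 12.7 kcal/mol at M06-2X/6-31G(d), 11.3 kcal/mol at PBE0-D3(BJ)/def2-SVP, 15.4 kcal/mol at ωB97X-D/def2-SVP and 16.5 kcal/mol at ωB97M-V/def2-TZVP. Counted against the level that made the geometries, in electronic energy in the gas phase, the change from B3LYP-D3(BJ)/def2-SVP to M06-2X/6-31G(d)//B3LYP-D3(BJ)/def2-SVP moves the barrier, counted from the separated molecules, by 0.5 kcal/mol, which counts as about the same. Next, in electronic energy in the gas phase, the change from B3LYP-D3(BJ)/def2-SVP to PBE0-D3(BJ)/def2-SVP//B3LYP-D3(BJ)/def2-SVP moves the barrier, counted from the separated molecules, by 0.9 kcal/mol, which counts as about the same. Then, in electronic energy in the gas phase, the change from B3LYP-D3(BJ)/def2-SVP to ωB97X-D/def2-SVP//B3LYP-D3(BJ)/def2-SVP raises the barrier, counted from the separated molecules, by 3.2 kcal/mol.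

What does a surrounding continuum do to the barrier? Going from the gas phase to a conductor-like polarizable continuum model of acetonitrile at B3LYP-D3(BJ)/def2-SVP, in electronic energy, raises the barrier, counted from the separated molecules, by 2.3 kcal/mol. With the second model of that solvent, going from the gas phase to the SMD (solvation model based on density) continuum model of acetonitrile at B3LYP-D3(BJ)/def2-SVP, in electronic energy, moves the barrier, counted from the separated molecules, by 0.8 kcal/mol, which counts as about the same. Turning to the other solvent, going from the gas phase to a conductor-like polarizable continuum model of toluene at B3LYP-D3(BJ)/def2-SVP, in electronic energy, raises the barrier, counted from the separated molecules, by 1.3 kcal/mol. With its second model, going from the gas phase to the SMD (solvation model based on density) continuum model of toluene at B3LYP-D3(BJ)/def2-SVP, in electronic energy, moves the barrier, counted from the separated molecules, by 0.2 kcal/mol, which counts as about the same.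

That leaves the ring itself, at the far end of the path. The step ends with a -50.4 kcal/mol reaction energy in electronic energy between the minima at the two ends of the path at ωB97M-V/def2-TZVP//B3LYP-D3(BJ)/def2-SVP in the gas phase. The geometry's own level has a -49.3 kcal/mol reaction energy in electronic energy between the minima at the two ends of the path at B3LYP-D3(BJ)/def2-SVP in the gas phase.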